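The bonds to be made and broken carry their atom labels in the reaction as drawn: `Clc1cc(Cl)c[n:8]c1.CC(C)[C:4](=[O:6])[O:5][OH:7]>>Clc1cc(Cl)c[n+:8]([O-:7])c1.CC(C)[C:4]([OH:6])=[O:5]`. As drawn, from left to right, this step is an oxidation of a pyridine at nitrogen to its N-oxide by a peracid. Two bonds form, N8-O7 and H7-O6, and two break, O7-H7 and O7-O5. The left side holds two molecules, and no atom in either carries a formal charge. One is a dichloropyridine. Its six-membered ring has N8 as the ring nitrogen, with no hydrogen on it, and a chlorine on each of the two ring carbons meta to N8. The other is the peracid of isobutyric acid, in which an isopropyl group stands on the carbonyl carbon C4 and a peroxy chain joins C4 through O5 to O7 and ends in H7. C4 carries a double bond to O6 and a single bond to O5. The right side also holds two molecules, each neutral overall. One is the N-oxide of the same dichloropyridine: O7, the terminal oxygen of the peroxy chain on the left, is bonded to N8 alone, with a formal plus charge on N8 and a formal minus charge on O7. The other is isobutyric acid, in which the former H7 is bonded to O6. At C4 the drawing changes in two bonds: C4-O6 drops to a single bond and O5-C4 rises to a double bond. O6, the carbonyl oxygen of the peracid, is the hydroxyl oxygen of the acid; O5, a peroxy oxygen on the left, is the carbonyl oxygen of the acid. Geometries, harmonic frequencies and energies are all computed at B3LYP-D3(BJ)/def2-SVP in the gas phase; in this class two molecules become two others; both reaction energies are differences between the separate, relaxed molecules of the two sides, product side less reactant side; ideal gases, 1 atm for each species, 298.15 K: so the free energies are defined; the entropy term is the step's change of entropy times minus the temperature, and entropy that is lost gives that term a plus sign. In electronic energy the reaction energy is -22.9 kcal/mol, in free energy -21.9 kcal/mol: this step's correction comes to +1.0 kcal/mol. By itself the entropy term is +0.7 kcal/mol: no molecule is gained or lost, so almost none of the free motion becomes vibration, or vibration free motion; the remaining +0.3 kcal/mol of the correction comes from zero-point energy and thermal enthalpy. Taking every class together, over 2,488 computed steps in which two molecules become two others, none larger than 24 non-hydrogen atoms, the median of the corrections is +1.9 kcal/mol and four in five fall between -0.1 kcal/mol and +3.9 kcal/mol; without a class to go by, the rule by the count of molecules gives the estimate: the electronic reaction energy itself, with a margin of 3.9 kcal/mol. A step run backwards has the opposite correction, though, so that estimate holds only for steps like those counted. In this one class 58 steps are counted: median correction +1.0 kcal/mol, four fifths of them between +0.8 kcal/mol and +1.7 kcal/mol; this step's own correction lies inside that range. Knowing the class sharpens the estimate: add 1.0 kcal/mol to the electronic reaction energy of a further step to reach the one in free energy, margin 0.7 kcal/mol (how far that range reaches from its median: at least four in five of the counted steps stay within that margin); both margins are on the correction between the two kinds of energy, neither on the level's own error; a class whose margin is over half of its median (0.7 kcal/mol on 1.0 kcal/mol) settles the correction's sign in four cases of five and leaves its size between +0.8 kcal/mol and +1.7 kcal/mol: the sign carries over, the amount does not. On this step the rule by the count of molecules adds nothing: -22.9 kcal/mol against -21.9 kcal/mol computed, 1.0 kcal/mol apart, inside the count's margin of 3.9 kcal/mol. With the class's median, -22.9 kcal/mol plus 1.0 kcal/mol, the estimate for this step, -21.9 kcal/mol, meets the computed value to the tenth; here the class's rule comes nearer.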